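In `C[C:2]#[N+:4][O-:1].O=C1C=CC(=O)[CH:8]=[C:6]1F>>C[C:2]1=[N:4][O:1][C@H:8]2C(=O)C=CC(=O)[C@@:6]12F` the bonds to make are C2-C6 and O1-C8, and no bond has to break outright. The two new bonds need four atoms, two from each partner. The nitrile oxide `C[C:2]#[N+:4][O-:1]` supplies the two ends of its chain C2, N4, O1: the carbon C2, which carries the methyl group, and the oxygen O1. The partner `O=C1C=CC(=O)[C:6](F)=[CH:8]1` is a quinone, a ring of six carbons with two carbonyl groups and two ring double bonds. It supplies C6 and C8, the two ends of one of those double bonds. C6 carries the fluorine and C8 carries a hydrogen.

Now for what has to give way. C2-N4 is drawn as a triple bond, with a formal plus on N4 and a formal minus on O1. In the product C2-N4 drops to a double bond and C6-C8 drops to a single bond. N4-O1 is drawn single on both sides. With curly arrows, a lone pair on O1 goes to C8, the second pair of C6-C8 goes to C2, and one pair of C2-N4 goes onto N4, which clears both formal charges.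

The product is `C[C:2]1=[N:4][O:1][C@H:8]2C(=O)C=CC(=O)[C@@:6]12F`. C2, N4, O1, C8 and C6 now close a new ring, fused at C6-C8 to the six-membered carbon ring. C6 holds the fluorine, C2, C8 and a carbonyl carbon, while C8 holds O1, C6, a carbonyl carbon and its hydrogen. Both are drawn as stereocentres. The two carbonyl groups, the other ring double bond and the methyl group come through untouched.

The calculation treats all this as one step with one saddle point, and at that saddle point the reacting atoms form a ring of five atoms. How high is the barrier to reach it?

Energies are electronic, at B3LYP-D3(BJ)/def2-SVP; the barrier is counted from the complex of the two partners; each number in a solvent rests on single points at the gas-phase geometries and is set against the gas phase; 0.5 kcal/mol or less counts as about the same. The calculation gives this step a barrier of 18.0 kcal/mol in the gas phase. For acetonitrile, the conductor-like model raises the barrier by 0.2 kcal/mol; SMD raises it by 0.4 kcal/mol: both count as about the same as in the gas phase. For toluene, the conductor-like model raises the barrier by 0.1 kcal/mol; SMD raises it by 0.7 kcal/mol: the first counts as about the same as in the gas phase. Between the two solvents in the conductor-like model the barrier differs by 0.1 kcal/mol, which counts as about the same. Charges are IAO charges. The labelled atoms are O1, C2 and N4 of the nitrile oxide and C6 and C8 of the quinone ring; at them C2-C6 and O1-C8 form, C2-N4 drops to a double bond, C6-C8 drops to a single bond, and N4-O1 is drawn single on both sides. The labelled atoms bear 0.24 e less charge, whatever its sign, at the transition state than at the reactant end of the path. In every 100 steps computed alike whose labelled atoms bear over 0.10 e less charge, signs aside, at the transition state, acetonitrile in the conductor-like model lowers the barrier in 31, raises it in 33 and leaves it about the same in 36: this step belongs to the 36 with about the same barrier; in SMD acetonitrile leaves this step's barrier about the same.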